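`CC/[CH:4]=[CH:9]/[CH2:2][B:7](Cl)Cl>>CC[C@@H:4]([CH:9]=[CH2:2])[B:7](Cl)Cl`

`N#CC/[CH:4]=[CH:9]/[CH2:2][B:7](Cl)Cl>>N#CC[C@H:4]([CH:9]=[CH2:2])[B:7](Cl)Cl`

Each of the two reactions drawn here, read from left to right, is a 1,3-borotropic shift of an allylboron compound.

The same working part stands in both reactants: boron B7, carrying two chlorine atoms, sits on the methylene carbon C2, and C2 is joined to C9, which carries a double bond to C4. In the ethyl member and in the cyanomethyl member alike, the new bond B7-C4 forms and the bond B7-C2 breaks. The double bond changes place as well: C2-C9 rises to a double bond and C9-C4 drops to a single bond. The one group that is changed is the substituent on C4: an ethyl group in the ethyl member, a cyanomethyl group in the cyanomethyl member. It sits directly on an atom that gains a bond to boron. Each product has B7, still with its two chlorine atoms, on C4, next to that group and a vinyl group made up of C9 and C2, with C2 now a methylene end.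

The two barriers have the same kind of zero: the reactant at its lowest located minimum; gaps of 1.0 kcal/mol or less are left uncalled; no structure is optimised anew in the solvent model: the geometries are the gas-phase ones; the kind of energy and the level stay the same throughout: electronic energy, at B3LYP-D3(BJ)/def2-SVP. The ethyl member's barrier stands at 24.2 kcal/mol and the cyanomethyl member's at 24.7 kcal/mol in the gas phase, a gap of 0.5 kcal/mol: too close to call. In a conductor-like polarizable continuum model of acetonitrile the calculation gives 20.8 kcal/mol for the ethyl member and 22.1 kcal/mol for the cyanomethyl member; the gap is 1.3 kcal/mol, and the lower barrier is the ethyl member's. The barriers move by -3.4 kcal/mol for the ethyl member and by -2.6 kcal/mol for the cyanomethyl member between the gas phase and the conductor-like model of acetonitrile; taken as the cyanomethyl member's barrier less the ethyl member's, the gap is +0.5 kcal/mol in the gas phase and +1.3 kcal/mol in the conductor-like model of acetonitrile, a move of 0.8 kcal/mol. Among 130 counted pairs that 95 reactions of the class form, a gap moves by 0.3 kcal/mol in the median where a barrier moves by 2.6 kcal/mol (sizes alone), and by 0.5 kcal/mol or less in eight pairs of ten; of the 88 pairs whose gap is called in the gas phase, the order in the conductor-like model of acetonitrile is the same in 82, the reverse in none and too close to call in 6; the count takes in this pair too. Should a further pair of this class come up, the gap in the conductor-like model of acetonitrile is estimated as the gap in the gas phase, plus or minus 0.5 kcal/mol in eight cases of ten; a barrier by itself moves by 2.6 kcal/mol in the median, at least twice as far as a gap (0.3 kcal/mol); how true the continuum model is lies outside these numbers. This pair's own move of the gap, 0.8 kcal/mol, lies beyond the 0.5 kcal/mol that covers eight cases of ten; too close to call in the gas phase, the pair's order is called in the conductor-like model of acetonitrile: the ethyl member has the lower barrier.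

How often such an estimate holds was counted on some computed cases of the class; for further cases it may hold less often.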